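Bonds to make and break in `CS[C:8](=[S:7])[O:4][C:6](C)(C)[CH2:1]C(F)(F)F>>CS[C:8]([SH:7])=[O:4].C[C:6](C)=[CH:1]C(F)(F)F`: H1-S7 forms, H1-C1 breaks, C6-O4 breaks. I read the rest off the drawing. C1-C6 rises to a double bond. O4-C8 rises to a double bond. C8-S7 drops to a single bond. So H1 passes from C1 to S7. One product is an alkene with the trifluoromethyl group on C1 and two methyl groups on C6. The other product keeps the methyl-bearing sulfur on C8, with O4 as its carbonyl oxygen and the former H1 now on S7.

As drawn, from left to right, this step is a Chugaev elimination.

At the saddle point the reacting atoms form a ring of six atoms: H1, S7, C8, O4, C6 and C1. The saddle point and the minima on both sides were optimised at B3LYP-D3(BJ)/def2-SVP. Every other level here is a single point on those geometries. I have four questions. How high is the barrier at the geometry's own level? What does each other level give for this saddle point? What reaction energy goes with each level? How far does each barrier lie from the geometry's own number?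

One convention comes before any number: energies are given in electronic energy at B3LYP-D3(BJ)/def2-SVP in the gas phase and a barrier is counted from the reactant at its lowest located minimum, unless something else is named.

I start at the geometry's own level. The calculation finds a barrier of 30.1 kcal/mol at B3LYP-D3(BJ)/def2-SVP in the gas phase, in electronic energy, above the reactant at its lowest located minimum. Now I change the basis set alone. That single point carries a barrier of 28.0 kcal/mol at B3LYP-D3(BJ)/def2-TZVP//B3LYP-D3(BJ)/def2-SVP in the gas phase, in electronic energy, above the reactant at its lowest located minimum. Next I change the functional and take two basis sets with it. One of them brings a barrier of 36.9 kcal/mol at M06-2X/6-311+G(d,p)//B3LYP-D3(BJ)/def2-SVP in the gas phase, in electronic energy, above the reactant at its lowest located minimum. The other brings a barrier of 38.0 kcal/mol at M06-2X/def2-TZVP//B3LYP-D3(BJ)/def2-SVP in the gas phase, in electronic energy, above the reactant at its lowest located minimum. A third functional comes with a barrier of 33.8 kcal/mol at ωB97X-D/def2-TZVP//B3LYP-D3(BJ)/def2-SVP in the gas phase, in electronic energy, above the reactant at its lowest located minimum.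

Now the two sides of the reaction, in the same order of levels. I begin with a 14.7 kcal/mol reaction energy at B3LYP-D3(BJ)/def2-SVP in the gas phase, in electronic energy, between the separate, relaxed molecules of the two sides. The next level has a 7.5 kcal/mol reaction energy at B3LYP-D3(BJ)/def2-TZVP//B3LYP-D3(BJ)/def2-SVP in the gas phase, in electronic energy, between the separate, relaxed molecules of the two sides. Then I come to a 14.6 kcal/mol reaction energy at M06-2X/6-311+G(d,p)//B3LYP-D3(BJ)/def2-SVP in the gas phase, in electronic energy, between the separate, relaxed molecules of the two sides. Its neighbour has a 12.9 kcal/mol reaction energy at M06-2X/def2-TZVP//B3LYP-D3(BJ)/def2-SVP in the gas phase, in electronic energy, between the separate, relaxed molecules of the two sides. The third functional ends the series with a 9.4 kcal/mol reaction energy at ωB97X-D/def2-TZVP//B3LYP-D3(BJ)/def2-SVP in the gas phase, in electronic energy, between the separate, relaxed molecules of the two sides.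

That leaves the distance of each barrier from the geometry's own number. I keep the order. From B3LYP-D3(BJ)/def2-SVP to B3LYP-D3(BJ)/def2-TZVP//B3LYP-D3(BJ)/def2-SVP the barrier, counted from the reactant at its lowest located minimum, falls by 2.1 kcal/mol; both barriers are in electronic energy in the gas phase. Turning to the second functional, from B3LYP-D3(BJ)/def2-SVP to M06-2X/6-311+G(d,p)//B3LYP-D3(BJ)/def2-SVP the barrier, counted from the reactant at its lowest located minimum, rises by 6.8 kcal/mol; both barriers are in electronic energy in the gas phase. With its other basis set, from B3LYP-D3(BJ)/def2-SVP to M06-2X/def2-TZVP//B3LYP-D3(BJ)/def2-SVP the barrier, counted from the reactant at its lowest located minimum, rises by 7.9 kcal/mol; both barriers are in electronic energy in the gas phase. For the third functional, from B3LYP-D3(BJ)/def2-SVP to ωB97X-D/def2-TZVP//B3LYP-D3(BJ)/def2-SVP the barrier, counted from the reactant at its lowest located minimum, rises by 3.7 kcal/mol; both barriers are in electronic energy in the gas phase.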